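Before I trust any number I look at the drawing: `C[C:9]#[N+:6][N-:4]/[C:8](C)=[N:3]/c1ccccc1F>>C[c:9]1[n:6][n:4][c:8](C)[n:3]1-c1ccccc1F`. On the left, C9 carries a methyl group and is joined to N6 by a triple bond. N6 bears a formal plus charge and its neighbour N4 a formal minus charge. N4 is tied to C8, which carries the second methyl group and a double bond to N3. N3 holds a phenyl ring with a fluorine on the carbon next to the point of attachment. The chain therefore runs C9, N6, N4, C8, N3, and the drawing on the right joins its two ends.

The step drawn here, read from left to right, is a ring closure of an N-imidoyl nitrile imine to a 4H-1,2,4-triazole.

The one new bond is C9-N3, and it closes a ring. The product ring has five atoms, three nitrogens and two carbons. Each ring carbon holds a methyl group, and the nitrogen between them holds the fluorinated phenyl ring. Both formal charges are gone on the right. Written with localised bonds, C9-N6 drops from a triple to a double bond, N4-C8 rises to a double bond and C8-N3 drops to a single bond.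

A few things are open. How high is the climb to the saddle point? Where on the reactant side does the count start? How far does the figure move when the method changes? And where does the step end up?

First the ground rules: barriers are counted from the reactant at its lowest located minimum; unless something else is named they are given in electronic energy, in the gas phase, at ωB97M-V/def2-TZVP//B3LYP-D3(BJ)/def2-SVP. The ring closure comes with a 4.6 kcal/mol barrier in electronic energy above the reactant at its lowest located minimum at ωB97M-V/def2-TZVP//B3LYP-D3(BJ)/def2-SVP in the gas phase.

Now the starting point. The path has its own minimum at the reactant end, and that minimum is a starting point of its own. Counted from there, the same saddle point carries a 3.6 kcal/mol barrier in electronic energy above the minimum at the reactant end of the path at ωB97M-V/def2-TZVP//B3LYP-D3(BJ)/def2-SVP in the gas phase.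

Next comes the method, with the structures left alone. With the saddle point and the minima on both sides kept as optimised at B3LYP-D3(BJ)/def2-SVP, the barrier in electronic energy above the reactant at its lowest located minimum in the gas phase comes to 4.9 kcal/mol at B3LYP-D3(BJ)/def2-SVP, 5.4 kcal/mol at B3LYP/6-31G(d), 5.5 kcal/mol at M06-2X/6-31G(d) and 4.6 kcal/mol at ωB97M-V/def2-TZVP. Two of these can be held against the method that produced the geometries. Going from B3LYP-D3(BJ)/def2-SVP to B3LYP/6-31G(d)//B3LYP-D3(BJ)/def2-SVP, in electronic energy in the gas phase, moves the barrier, counted from the reactant at its lowest located minimum, by 0.5 kcal/mol, which counts as about the same. Going from B3LYP-D3(BJ)/def2-SVP to M06-2X/6-31G(d)//B3LYP-D3(BJ)/def2-SVP, in electronic energy in the gas phase, moves the barrier, counted from the reactant at its lowest located minimum, by 0.6 kcal/mol, which counts as about the same.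

That leaves the far end of the path. The step has a reaction energy in electronic energy between the minima at the two ends of the path at ωB97M-V/def2-TZVP//B3LYP-D3(BJ)/def2-SVP in the gas phase that comes to -58.5 kcal/mol. The closure shows a reaction energy in electronic energy between the minima at the two ends of the path at B3LYP-D3(BJ)/def2-SVP in the gas phase that comes to -51.9 kcal/mol.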